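`C1COC(C2(C3OCCO3)C[C:8](=[O+:1][O-:2])C2)O1`

We have one bond to make, C8-O2, and in the drawing nothing breaks: C8-O1 drops to a single bond. Here is the step as drawn on the board: `C1COC(C2(C3OCCO3)C[C:8](=[O+:1][O-:2])C2)O1>>C1COC(C2(C3OCCO3)C[C:8]3(C2)[O:2][O:1]3)O1`. As drawn, from left to right, this step is a closure of a carbonyl oxide to a dioxirane.

Let us walk round the left side with some care. C8 is a member of a four-membered ring of carbons, with a methylene group on each side of it, and it is doubly bonded to O1. O1 carries the formal positive charge, and O2, at the end of the chain, carries the formal negative charge. Across the ring from C8 stands a quaternary carbon bearing two five-membered rings, each joined through the carbon between its two oxygens. Those rings sit two bonds away from C8, and none of their bonds changes in the drawing. On the right side, the four-membered ring is still there, and a three-membered ring of one carbon and two oxygens stands on it as a spiro centre.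

So we have some questions to put to the saddle point. How close has O2 come to C8 there? How much of the new bond exists, and what has become of C8-O1? Does charge shift on the two atoms that are joining? And where does the structure lie between the two ends?

Let us fix a term: by bond order is meant the Wiberg bond order in the IAO basis, by charge the IAO charge, at B3LYP-D3(BJ)/def2-SVP. The saddle point has a C8-O2 distance of 1.98 Å at the transition state, and we can set beside it a C8-O2 distance of 1.38 Å at the product end of the path. The optimised structure carries a C8-O2 bond order of 0.36 at the transition state and a C8-O1 bond order of 1.37. C8-O2 has covered 16% of the way to its product bond order. This is an early transition state. The path runs in one stage.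

On the joining atoms, the calculation has C8 with a charge of 0.33 e at the reactant end of the path and C8 with a charge of 0.44 e at the transition state. For the end oxygen, we read O2 with a charge of -0.49 e at the reactant end of the path and O2 with a charge of -0.44 e at the transition state.

Now for the energies. The level is ωB97M-V/def2-TZVP//B3LYP-D3(BJ)/def2-SVP in the gas phase, the energies are given in free energy (harmonic, 1 M) and a barrier is counted from the reactant at its lowest located minimum, unless something else is named. The climb to the saddle point comes out as a 16.9 kcal/mol barrier at ωB97M-V/def2-TZVP//B3LYP-D3(BJ)/def2-SVP in the gas phase, in free energy (harmonic, 1 M), above the reactant at its lowest located minimum. The step ends at the spiro product with a -25.4 kcal/mol reaction energy at ωB97M-V/def2-TZVP//B3LYP-D3(BJ)/def2-SVP in the gas phase, in free energy (harmonic, 1 M), between the reactant and the product, each at its lowest located minimum.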